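`CO[C:8](=[O:6])[CH-:5][N+:7]#[C:4]C(C)C`

As drawn, an isopropyl group stands on C4, a methoxy group on C8 and one hydrogen on C5: `CO[C:8](=[O:6])[CH-:5][N+:7]#[C:4]C(C)C>>CO[c:8]1[o:6][c:4](C(C)C)[n:7][cH:5]1`. The step drawn here, read from left to right, is a ring closure of a C-acyl nitrile ylide to an oxazole. The reactant is an open chain with no ring. Its C8 is the carbonyl carbon of a methyl ester, and O6 is the oxygen doubly bonded to it. C5, attached to that carbonyl carbon, bears a formal negative charge; N7, attached to C5, bears a formal positive charge and is joined to C4 by a triple bond. The two formal charges sit on adjacent atoms, and the reactant as a whole is neutral. The product is an oxazole, also neutral, and it carries no formal charge on any atom. Its ring has five atoms. In that ring O6 lies between C4 and C8, and N7 lies between C4 and C5. C4-O6 is the new bond on the product side, and it closes the ring. No bond of the reactant is gone as drawn. In the Kekulé drawing of the ring, C8-O6 drops to a single bond, C5-C8 rises to a double bond and C4-N7 drops to a double bond. Both reaction energies are differences between the reactant and the product, each at its lowest located minimum, product side less reactant side; the class is one in which one molecule becomes another; everything here is at B3LYP-D3(BJ)/def2-SVP in the gas phase, the geometries and harmonic frequencies too; free energies are for ideal gases at 298.15 K, each species at 1 atm; the entropy term of a correction is minus that temperature times the change of entropy, so a loss of entropy gives it a plus sign. This step has an electronic reaction energy of -21.7 kcal/mol; in free energy it stands at -18.1 kcal/mol: a correction of +3.6 kcal/mol. This correction is made of +1.1 kcal/mol in zero-point energy and thermal enthalpy and +2.5 kcal/mol in the entropy term. Across all classes, over 17,607 computed steps in which one molecule becomes another (none larger than 26 non-hydrogen atoms), +0.1 kcal/mol is the median correction, and from -1.6 kcal/mol to +3.1 kcal/mol lie four in five; so the rule by the count of molecules reads, for a step of no known class: its electronic reaction energy unchanged, with 3.0 kcal/mol as the margin. Narrowed to this class (54 counted steps) the median correction is +4.0 kcal/mol and four in five fall between +2.9 kcal/mol and +4.7 kcal/mol; this step lies inside that range. The class's own rule puts the reaction energy in free energy of a further step of the class at its electronic reaction energy plus 4.0 kcal/mol, margin 1.1 kcal/mol, that range's farthest reach from its median, which covers at least four in five of the counted steps; both margins are on the correction between the two kinds of energy, neither on the level's own error. Worked on this step, the rule by the count of molecules keeps -21.7 kcal/mol; the calculation has -18.1 kcal/mol; the two lie 3.6 kcal/mol apart, outside the count's margin of 3.0 kcal/mol. The class's rule, worked likewise: -21.7 kcal/mol plus 4.0 kcal/mol gives -17.7 kcal/mol, and that lies 0.4 kcal/mol from the computed -18.1 kcal/mol, inside the class's margin of 1.1 kcal/mol; on this step the class's rule is the closer of the two. On the same geometries the more reliable ωB97M-V/def2-TZVP gives this step an electronic reaction energy of -29.4 kcal/mol.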